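`[H]/N=[CH:7]\[C:2](C)=[N:3]\C`

N3-H7 to make, C7-H7 to break: read both off the reaction as drawn, `[H]/N=[CH:7]\[C:2](C)=[N:3]\C>>C[NH:3][C:2](C)=[C:7]=N`. The steps classed with this one are steps that start from one molecule, taken from two public data sets and computed anew; they share one pattern of bonds with it: a hydrogen-nitrogen bond forms, a carbon-hydrogen bond breaks, a carbon-carbon single bond becomes a double bond and a carbon-nitrogen double bond becomes a single bond. Of a structure only the changing bonds, and which of them have an atom in common, decide on membership; 8 non-hydrogen atoms is the largest member's size.

What is the reactant? It is a diimine: two carbons, C7 and C2, joined by a single bond, each of them carrying a carbon-nitrogen double bond. C7 bears H7, and its double bond runs to a nitrogen that carries one hydrogen. C2 bears a methyl group and is double-bonded to N3, which bears a methyl group as well. Where does H7 find its new partner? On N3, two bonds along the chain from C7, with C2 between them. At the saddle point the reacting atoms form a ring of four atoms: H7, C7, C2 and N3. C2-C7 rises to a double bond, and C2-N3 drops to a single bond. What is new in the product? A ketenimine unit: C7 bears no hydrogen and holds double bonds to C2 and to its nitrogen, and N3 has become a secondary amine nitrogen bearing the former H7.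

One level throughout, B3LYP-D3(BJ)/def2-SVP, geometries and harmonic frequencies included; 298.15 K, an ideal gas at 1 atm; in this class one molecule passes through the saddle point; each barrier is taken from the minimum at the reactant end of the path. A free energy of activation holds more than the electronic barrier: the changes in zero-point energy and thermal enthalpy, and the entropy change times minus the temperature. -3.4 kcal/mol: that is the correction of this step, whose barrier is 63.8 kcal/mol in electronic energy and 60.4 kcal/mol in free energy. Four in five of 89 counted steps of the class show a correction from -4.6 kcal/mol to -3.3 kcal/mol, median -3.9 kcal/mol; this step's correction lies inside that range. On a further step of the class take 3.9 kcal/mol off the electronic barrier and keep a margin of 0.7 kcal/mol: that held in at least four of five counted steps. For this step the median correction gives 59.9 kcal/mol, the computed barrier 60.4 kcal/mol: a gap of 0.5 kcal/mol, inside the margin.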